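`C[Si](C)(C)[C:7]([CH+][CH:9]=[CH2:3])=[CH2:4]>>C[Si](C)(C)[C:7]1=C[CH+:9][CH2:3][CH2:4]1`

`Fc1c(F)c(F)c([C:7]([CH+][CH:9]=[CH2:3])=[CH2:4])c(F)c1F>>Fc1c(F)c(F)c([C:7]2=C[CH+:9][CH2:3][CH2:4]2)c(F)c1F`

The pair shown is made of two reactions of a single class: from left to right as drawn, a 4 pi electrocyclic ring closure of a pentadienyl cation each time.

The two reactions differ in one group, the substituent on C7: the trimethylsilyl member carries a trimethylsilyl group there, joined through its silicon atom, and the pentafluorophenyl member a pentafluorophenyl group, joined through a carbon of its benzene ring. On the left-hand side of each reaction stands an open-chain cation: C4 is a methylene end doubly bonded to C7, C3 is the other methylene end doubly bonded to C9, and between C7 and C9 stands an unlabelled carbon that bears the formal positive charge. On the right-hand side of each reaction stands a cation with a five-membered carbon ring. That ring runs C7, the unlabelled carbon, C9, C3, C4. In both members the right-hand side has a new bond, C3-C4, between the two methylene ends. C3-C9 drops to a single bond, and C7-C4 likewise drops to a single bond. The double bond at C7 on the right-hand side runs to the unlabelled carbon, and the formal positive charge stands on C9. The changed group sits on C7 on each side: on an atom of C7-C4, next to C4, one end of the new bond, and further off from C3 and C9.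

Neither the kind of energy nor the medium changes: each number is an electronic reaction energy in the gas phase; at neither level is a structure relaxed again: reactants and products stand as optimised at B3LYP-D3(BJ)/def2-SVP; either member's reaction energy is a difference between the reactant and the product, each at its lowest located minimum: right-hand side less left-hand side; lower means more negative or less positive, and a lower member is named only where the two differ by more than 1.0 kcal/mol.

At B3LYP/def2-SVP the trimethylsilyl member shows a reaction energy of -25.8 kcal/mol, the pentafluorophenyl member one of -34.3 kcal/mol; the two differ by 8.5 kcal/mol, with the pentafluorophenyl member the lower.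

At B3LYP-D3(BJ)/def2-SVP the reaction energy of the trimethylsilyl member is -26.3 kcal/mol and that of the pentafluorophenyl member -34.4 kcal/mol, so that the pentafluorophenyl member lies 8.1 kcal/mol lower.

Subtracting the trimethylsilyl member's reaction energy from the pentafluorophenyl member's gives the energy of a formal exchange: the pentafluorophenyl member's reaction forwards, the trimethylsilyl member's backwards.

As the level changes, the trimethylsilyl member's reaction energy shifts by -0.5 kcal/mol, the pentafluorophenyl member's by -0.1 kcal/mol; with its sign, the difference is -8.5 kcal/mol before and -8.1 kcal/mol after the change, 0.4 kcal/mol apart.

For this class the count runs over 44 pairs, which draw on 31 reactions: signs aside, the median is 0.7 kcal/mol for a reaction energy's shift and 0.4 kcal/mol for a difference's change, and 0.8 kcal/mol bounds the change in eight pairs out of ten; of 42 pairs with a lower member at B3LYP/def2-SVP, that member is still the lower at B3LYP-D3(BJ)/def2-SVP in 42, the other one in none, and the call is too close in none; that count includes this pair.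

If a further pair from the class is to be judged, take the difference as it stands at B3LYP/def2-SVP and use that value at B3LYP-D3(BJ)/def2-SVP: eight pairs out of ten stay within 0.8 kcal/mol; the lower member stays the lower in 42 of 42 pairs that can be ranked; one reaction energy alone shifts by 0.7 kcal/mol in the median, more than the 0.4 kcal/mol of a difference but short of double; whether either level is right in itself, these counts do not say.

Held against that rule, this pair's difference changes by 0.4 kcal/mol, within the rule's 0.8 kcal/mol; and the pentafluorophenyl member keeps the lower reaction energy from B3LYP/def2-SVP to B3LYP-D3(BJ)/def2-SVP.

How often such an estimate holds was counted on some computed cases of the class; for further cases it may hold less often.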